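`C[Si](C)(C)O/[C:9](=[CH:7]/[CH-:3][N+:6]#[C:10]C)[CH3:4]`

One bond has to be made, H4-C10, and one has to be broken, H4-C4, in the step `C[Si](C)(C)O/[C:9](=[CH:7]/[CH-:3][N+:6]#[C:10]C)[CH3:4]>>C[Si](C)(C)O[C:9](/[CH:7]=[CH:3]\[N:6]=[CH:10]\C)=[CH2:4]`. As drawn, from left to right, this step is a [1,6] shift of hydrogen from a methyl group, cis to the dipole on the far carbon of the vinyl group, to the nitrile carbon of a C-vinyl nitrile ylide, giving a 2-azatriene.

The drawing can be read atom by atom. H4 starts on C4, the carbon of the methyl group attached to C9, and it ends on C10, the carbon that carries the other methyl group. C9 holds the trimethylsilyloxy group on both sides of the arrow. Between C4 and C10 the chain runs through C9, C7, C3 and N6, which makes six atoms when both ends are counted. H4 leaves one carbon and arrives at another, and the heavy atoms keep their sequence from C4 to C10. Neither side of the arrow shows a ring.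

The reactant carries a formal negative charge on C3 and a formal positive charge on N6, and the product as drawn has no formal charges. C4 goes from three hydrogens to two, C10 goes from none to one, and C7 and C3 each keep one. In the drawn structures, C4-C9 rises to a double bond, C9-C7 drops to a single bond, C7-C3 rises to a double bond, and N6-C10 drops from a triple to a double bond. The reactant has one carbon-carbon double bond as drawn, and the product has two, beside a carbon-nitrogen double bond.

The drawing holds no energies, and the path between its two ends has to come from the calculation. Throughout, the level is B3LYP-D3(BJ)/def2-SVP in the gas phase, the energies are given in electronic energy and a barrier is counted from the minimum at the reactant end of the path, unless something else is named. Further, by bond order is meant the Wiberg bond order in the IAO basis, by charge the IAO charge.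

The atoms to watch along the path are H4, C4 and C10. In the calculation, the point at 25% of the stretch of the path in which the bonds change has an electronic energy at B3LYP-D3(BJ)/def2-SVP in the gas phase of 5.7 kcal/mol above the minimum at the reactant end of the path, with 1.97 Å for H4-C10 (bond order 0.08), 1.12 Å for H4-C4 (0.86).

Where does the transition state lie? In the computed path, the transition state is reached at 64% of the stretch of the path in which the bonds change.

How far have the two bonds changed at that place? At the transition state the two forming and breaking bonds stand, on average, at 42% of their change in bond order; under 40% counts as early and over 60% as late, so it is central; the per cent of the stretch measures something else, the place on the way.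

How high is the barrier? The calculation gives a 10.6 kcal/mol barrier at B3LYP-D3(BJ)/def2-SVP in the gas phase, in electronic energy, above the minimum at the reactant end of the path. Beside it stands a 12.9 kcal/mol barrier at ωB97M-V/def2-TZVP//B3LYP-D3(BJ)/def2-SVP in the gas phase, in electronic energy, above the minimum at the reactant end of the path.

Where does H4 stand, between C4 and C10, on the product side of the saddle point? On the computed path, the point at 76% of the stretch of the path in which the bonds change has an electronic energy at B3LYP-D3(BJ)/def2-SVP in the gas phase of 4.3 kcal/mol above the minimum at the reactant end of the path, with 1.18 Å for H4-C10 (bond order 0.72), 1.60 Å for H4-C4 (0.21). The point at 76% of that stretch is not the path's end: its energy stands 23.2 kcal/mol above the minimum at the product end of the path. Over the step as a whole the calculation finds a reaction energy of -18.9 kcal/mol at B3LYP-D3(BJ)/def2-SVP in the gas phase, in electronic energy, between the minima at the two ends of the path.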